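`CC[c:7]1[n:5][n:2](C)[c:9](=O)[o:4]1`

The question is what each side of this step holds and which bonds separate the two. In the reactant an ethyl group sits on C7, a methyl group sits on N2, and C9 carries an exocyclic oxygen as a carbonyl group; the step is drawn as `CC[c:7]1[n:5][n:2](C)[c:9](=O)[o:4]1>>CC[C:7]#[N+:5][N-:2]C.O=[C:9]=[O:4]`. The step drawn here, read from left to right, is a loss of carbon dioxide from a 1,3,4-oxadiazol-2(3H)-one to a nitrile imine. The left side is a single molecule, `CC[c:7]1[n:5][n:2](C)[c:9](=O)[o:4]1`, with a five-membered ring. The right side holds two molecules, `CC[C:7]#[N+:5][N-:2]C` and `O=[C:9]=[O:4]`. C7-O4 breaks and N2-C9 breaks, and no new bond joins atoms that were apart on the left side. The fragment cut out of the ring is C9 with O4 and the carbonyl oxygen, and it stands on the right side as carbon dioxide, with C9-O4 drawn as a double bond. C7, N5 and N2 make up an open chain of three atoms, with the ethyl group at one end and the methyl group at the other. In that chain C7-N5 is drawn as a triple bond, N5 carries a formal positive charge and N2 a formal negative charge. Throughout this class one molecule becomes two; the level is B3LYP-D3(BJ)/def2-SVP in the gas phase, for geometries and harmonic frequencies too; a reaction energy here is the product side's energy less the reactant side's, taken between the separate, relaxed molecules of the two sides; free energies are for ideal gases at 298.15 K, each species at 1 atm. The correction of this step is -16.4 kcal/mol: its reaction energy is 50.0 kcal/mol in electronic energy and 33.6 kcal/mol in free energy. The entropy term alone comes to -13.5 kcal/mol: two molecules move and turn freely where one did, and what was vibration is now free motion; beside the entropy term stands -2.9 kcal/mol of zero-point energy and thermal enthalpy. For the 8,144 computed steps of whatever class in which one molecule becomes two, the largest with 24 non-hydrogen atoms, the corrections centre on a median of -15.1 kcal/mol, with four in five between -17.1 kcal/mol and -13.3 kcal/mol; so a step of no known class is estimated by its electronic reaction energy less 15.1 kcal/mol, with 2.0 kcal/mol as the margin. That margin comes from the steps counted, most of which lose a small molecule, and does not hold for every class: many steps that split a molecule take off about 18 kcal/mol. Narrowed to this class (111 counted steps) the median correction is -16.4 kcal/mol and four in five fall between -16.9 kcal/mol and -15.7 kcal/mol; the step told here stands inside that range. To estimate the reaction energy in free energy of a further step of this class, take 16.4 kcal/mol off its electronic reaction energy and allow 0.7 kcal/mol, as far as that range reaches from the median; the margins told here describe the correction's spread, not the reaction energy's accuracy. This step by the coarser rule: 34.9 kcal/mol, against 33.6 kcal/mol from the calculation, a gap of 1.3 kcal/mol, inside that rule's margin of 2.0 kcal/mol. The class's rule on this step: 50.0 kcal/mol less 16.4 kcal/mol gives 33.6 kcal/mol, which is the computed value to the tenth; on this step the class's rule is the closer of the two.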